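Which bonds have to be made and which broken, atom by atom, in `[cH:1]1[cH:2][n:8][n:11][cH:6][n:10]1.CS[C:7](C)=[CH2:5]>>CS[C@:7]1(C)[C@@H:6]2[N:11]=[N:8][C@@H:2]([CH:1]=[N:10]2)[CH2:5]1`? As drawn, from left to right, this step is a Diels-Alder reaction of an azine with an alkene.

Two bonds form, C2-C5 and C6-C7. Nothing breaks outright: seven further bonds change their order, and we will come to them once you have the structures clear.

So who are the partners? The azine is `[cH:1]1[cH:2][n:8][n:11][cH:6][n:10]1`, a six-membered ring with three nitrogen atoms and one hydrogen on each of its three carbon atoms. It carries no other substituent. Walk round it and you meet C1, C2, N8, N11, C6, N10, then C1 again. Where do the new bonds land? On C2 and C6, and you can count two atoms between them on either way round: N8 and N11 on one, C1 and N10 on the other. C2 has C1 and N8 as neighbours, while C6 stands between two nitrogen atoms, N10 and N11.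

The alkene is `[CH2:5]=[C:7](C)SC`. Its C5 is a bare methylene end with two hydrogens, and that end bonds to C2. Its C7 carries a methyl group and a methylthio group, with the sulfur directly on the carbon, and C7 bonds to C6. So the substituted end of the alkene goes to the ring carbon flanked by nitrogen.

What does the product look like? `CS[C@@:7]1(C)[CH2:5][C@@H:2]2[CH:1]=[N:10][C@H:6]1[N:11]=[N:8]2` is a bicyclic compound with C2 and C6 as its bridgeheads, each still holding its hydrogen. Three bridges join them: N8 and N11, C1 and N10, C5 and C7. Now you can read the changes of order off bridge by bridge. N8-N11 rises to a double bond, and C1-N10 rises to a double bond. C5-C7 drops to a single bond. C2-N8, N11-C6, C1-C2 and C6-N10 each drop to a single bond. C1 keeps its one hydrogen. The sulfur stays on C7 throughout, with its methyl group, and C7 ends up bearing sulfur, the methyl group, C5 and C6.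

Energies are electronic, at B3LYP-D3(BJ)/def2-SVP in the gas phase, counted from the complex of the two partners; how far a bond has come means the share made of its change in Wiberg bond order between the path's two ends. 27.3 kcal/mol up to the saddle point, -2.1 kcal/mol from end to end of the path. The saddle point has C2-C5 at 1.98 Å (bond order 0.51) and C6-C7 at 2.33 Å (bond order 0.29). On the mean the two forming bonds have come 42% of their way at the saddle point; the 210 steps of its class computed alike show a median of 42%, eight of ten between 39% and 44%: this step lies inside that span. Up to a reaction energy of -7.0 kcal/mol, their median, these steps make up the more downhill half, with saddle points at a median of 41%; the other half at 43%: in this class the bonds have come less far at the saddle points of the more downhill steps; this step is of the less downhill half. Its class beside two others computed alike, in the order of their median reaction energies; each gives that median and the median of how far the bonds have come at the saddle points: a 1,3-dipolar cycloaddition of an azomethine imine to an alkene, 120 steps: -37.5 kcal/mol, 31%; a [2+2] cycloaddition of two ketenes to a cyclobutane-1,3-dione, 68 steps: -27.8 kcal/mol, 39%; this step's class, 210 steps: -7.0 kcal/mol, 42%. Within 3 points of the median of this step's class: there lie eight of ten or more of its steps, and so much a next step of the class has to allow for; less far the more downhill that next step is. B3LYP-D3(BJ)/def2-SVP puts this step's reaction energy too high: on the same geometries ωB97M-V/def2-TZVP gives -8.2 kcal/mol. At ωB97M-V/def2-TZVP the median reaction energy for this step's class would be about -13 kcal/mol in place of -7.0 kcal/mol.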